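Which bonds have to be made and broken in `CC[C:3](C)=[N+:5]=[N-:6].C[Se][CH:7]=[CH2:9]>>CC[C@@:3]1(C)[N:5]=[N:6][CH2:9][C@H:7]1[Se]C`?

C3-C7 and N6-C9 are the two bonds that have to be made, and no atom leaves its partner anywhere in this step.

The step drawn here, read from left to right, is a 1,3-dipolar cycloaddition of a diazo compound to an alkene.

Two molecules stand on the left. In the diazo compound, C3 carries a methyl group and an ethyl group, and a double bond joins it to N5. N5 bears the positive formal charge, and the terminal N6 bears the negative one. The alkene is methyl vinyl selenide: C7 carries one hydrogen and the selenium of the methylselanyl group, and C9 is a methylene end. One neutral molecule stands on the right, with a five-membered ring made up of C3, N5, N6, C9 and C7. C3-N5 drops to a single bond, and C7-C9 drops to a single bond. The formal charges on N5 and N6 are gone. The selenium-bearing C7 is the ring atom bonded to C3, and the methylene C9 is the one bonded to N6. Both C3 and C7 are drawn with a defined configuration in the product.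

Electronic energies in the gas phase are used throughout; both levels are run on one set of geometries, from B3LYP-D3(BJ)/def2-SVP; each reaction energy is taken between the separate, relaxed molecules of the two sides. At B3LYP/def2-SVP this step's reaction energy is -24.4 kcal/mol; at B3LYP-D3(BJ)/def2-SVP it is -34.2 kcal/mol; that is a shift of -9.8 kcal/mol. Among the 719 steps counted for this class, the median shift is -7.8 kcal/mol, with eight of ten between -9.7 kcal/mol and -6.3 kcal/mol; this step, one of those counted, lies under that span. For a further step of this class, take 7.8 kcal/mol off its reaction energy at B3LYP/def2-SVP to estimate the one at B3LYP-D3(BJ)/def2-SVP, give or take 1.9 kcal/mol (how far the span above reaches from its median); it is the shift's spread that the margin measures: how near either level comes to the true value is another matter. Applied to this step, the rule turns -24.4 kcal/mol into -32.2 kcal/mol (less 7.8 kcal/mol); at B3LYP-D3(BJ)/def2-SVP the calculation gives -34.2 kcal/mol, a gap of 2.0 kcal/mol, outside the margin.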